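`CC[O:6][C:3](C)=O.[O:2]=[NH:7]>>CC[O:6][NH:7][O:2][C:3](C)=O`

As drawn, an ethyl ester of acetic acid meets a small molecule in which a nitrogen carrying one hydrogen is doubly bonded to oxygen. N7-O6 forms, C3-O2 forms and C3-O6 breaks, and the nitrogen-oxygen unit ends up between the acyl carbon and the ethoxy oxygen. The reacting atoms form a ring of four atoms at the transition state.

To name the two molecules, partner A is `[NH:7]=[O:2]`, which bears O2 and N7, and partner B is `CC[O:6][C:3](C)=O`, which bears C3 and O6. In the calculation the reactant end of the path is one complex in which the two partners lie side by side.

Atom by atom, the IAO charge, at B3LYP-D3(BJ)/def2-SVP, in e at the reactant end of the path, then at the transition state, then at the product end: N7 -0.02, -0.03, -0.05; O2 -0.20, -0.37, -0.30; C3 0.52, 0.54, 0.53; O6 -0.36, -0.36, -0.30.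

O2 is the terminal oxygen of the nitrogen-oxygen double bond, with N7 as its only neighbour in the drawing of the reactants. In the computed charges the largest shift toward negative charge among the labelled atoms on the way to the transition state is O2's: 0.17 e.

C3 is the carbonyl carbon of the ester group, flanked by a methyl group, and O6 is the oxygen that carries the ethyl group. Counted over whole molecules, partner B as a whole bears a net charge of +0.15 e at the transition state: it has given up that much negative charge to the other partner.

Bond by bond, the Wiberg order (IAO basis, at B3LYP-D3(BJ)/def2-SVP) at the reactant end of the path, the transition state, the product end: N7-O6 0.01, 0.57, 1.02; C3-O2 0.00, 0.41, 1.00; C3-O6 1.06, 0.42, 0.00; N7-O2 1.99, 1.35, 0.94.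

C3-O6 is the single bond that joins the acyl carbon to the ethoxy oxygen, and C3-O2 is the new link from that same carbon to the incoming oxygen. By the computed orders, at the transition state C3-O6, which breaks, has gone through 61% of its change in bond order, the most among the bonds that form or break, and C3-O2, which forms, through 41%, the least.

Over the bonds that form or break (N7-O6, C3-O2 and C3-O6), and not over those that only change their order, the synchronicity at the transition state comes to 0.89; at 1 all of them would have gone through the same share of their change in bond order.

Added up over the changing bonds that end at one atom, the Wiberg orders at the reactant end of the path, at the transition state and at the product end come to: O2 (C3-O2 and N7-O2): 1.99, 1.76, 1.94, lowest at the transition state.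

For this exchange at the acyl carbon C3 the calculation finds a barrier of 56.6 kcal/mol in electronic energy above the separated molecules at ωB97M-V/def2-TZVP//B3LYP-D3(BJ)/def2-SVP in the gas phase.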